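What ring of atoms carries the bond changes in `C[C:4](N/[CH:7]=[CH:1]/N)=[O:9]>>C[C@:4]12N[C@H:7]1[C@H:1](N)[O:9]2`? The steps classed with this one are steps that start from one molecule, taken from a public data set and computed anew; they share one pattern of bonds with it: a carbon-carbon bond forms, a carbon-oxygen bond forms, a carbon-carbon double bond becomes a single bond and a carbon-oxygen double bond becomes a single bond. For the class it counts which bonds change and which of them share an atom, nothing else in the molecule; no member has more than 9 non-hydrogen atoms.

At the saddle point, the reacting atoms C4, C7, C1 and O9 form a ring of four atoms.

What is the reactant? It is one open chain. C4 is the carbonyl carbon of an amide: it bears a methyl group, a double bond to O9 and a nitrogen. That nitrogen carries one hydrogen and links C4 to C7. C7 is joined to C1 by a double bond, and each of these two carbons bears one hydrogen. C1 also bears an amino group.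

Which bonds change? Two bonds form. C4-C7 forms between the carbonyl carbon and the alkene carbon that bears the amide nitrogen. C1-O9 forms between the carbonyl oxygen and the alkene carbon that bears the amino group. C7-C1 drops to a single bond, and C4-O9 drops to a single bond.

What is new in the product? C4, C7 and the nitrogen between them close a ring of three atoms, and a second ring, holding C4, C7, C1 and O9, shares the C4-C7 bond with it. C4 now bears the methyl group and three ring bonds, C1 is a saturated carbon with its amino group, and O9 is a ring oxygen between C1 and C4.

Both barriers count from the minimum at the reactant end of the path, at B3LYP-D3(BJ)/def2-SVP in the gas phase, with geometries and harmonic frequencies of that level; in this class one molecule passes through the saddle point. The zero-point energy is the vibrational energy left at absolute zero; the saddle point's share less the starting point's is added to the electronic barrier. This step's barrier: 73.6 kcal/mol in electronic energy, 72.1 kcal/mol with zero-point energy; the correction is -1.5 kcal/mol. 107 of this class's steps give a median correction of -1.6 kcal/mol; their middle four fifths span -2.5 kcal/mol to -1.0 kcal/mol; the step told here lies inside that range. The rule to carry over: electronic barrier less 1.6 kcal/mol gives the barrier with zero-point energy, within 0.9 kcal/mol for at least four in five counted steps. 73.6 kcal/mol less 1.6 kcal/mol leaves 72.0 kcal/mol; computed: 72.1 kcal/mol; the gap, 0.1 kcal/mol, lies inside the margin.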